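`[CoH:4]<-1(<-[C-]#[O+])(<-[P:1](c2ccccc2)(c2ccccc2)c2ccccc2)(<-[C-]#[O+])<-[CH:5](=[CH2:3]1)Cn1c(n(-c2ccc(cc2)Cl)nn1)=O`

The chlorophenyl tetrazolone and the methylene that ties it to C5 stay untouched on both sides of this step. The methylene sits on a ring nitrogen, and the chlorophenyl group sits on the other nitrogen beside the carbonyl. Treat that whole arm as a passenger for now, and keep your eye on the metal end.

`[CoH:4]<-1(<-[C-]#[O+])(<-[P:1](c2ccccc2)(c2ccccc2)c2ccccc2)(<-[C-]#[O+])<-[CH:5](=[CH2:3]1)Cn1c(n(-c2ccc(cc2)Cl)nn1)=O>>[Co:4](<-[P:1](c1ccccc1)(c1ccccc1)c1ccccc1)(<-[C-]#[O+])(<-[C-]#[O+])[C@H:5]([CH3:3])Cn1c(n(nn1)-c1ccc(cc1)Cl)=O`

At the start C5 and C3 are the alkene carbons and C5 bears the arm; at the finish C5 is bonded to Co4 and carries a methyl group, the arm and a hydrogen. The step is a hydride shift from cobalt to the end carbon of a bound alkene. The ligands of Co4 at the start include triphenylphosphine and two carbon monoxide ligands. The alkene starts lined up with the bond from Co4 to H4. On Co4, P1 starts beside H4, and at the end it still stands beside H4. C3-H4 forms while Co4-H4 and Co4-C3 turn into an agostic contact. At the end H4 and C3 are held by Co4 in an agostic contact that is not drawn. Behind the energies and structures stands OrbMol v2 (a neural network potential); OrbMol v2 imitates ωB97M-V/def2-TZVPD, and a small network trained at that level on similar steps corrected energies and geometries alike. One arrangement of the ligands was computed. The complex was computed as a singlet throughout.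

The forecaster had the structures, the type of step, the method and a remark on the start, but no number. The forecaster reasoned that an electron-rich metal with a phosphine and few carbon monoxide ligands held H4 as a fairly hydridic group, and that the alkene needed little reorganisation, which pointed to an easy transfer to C3. It judged that moving the metal onto the substituted carbon C5 built a crowded secondary alkyl beside the bulky phosphine, and that this pushed the saddle point up. It also reasoned that the electron-poor tetrazolone arm tightened the hold of the metal on the alkene at the start, adding a little more to the barrier. For the end it expected an electron-deficient metal that had lost the side-on alkene donation, yet it reasoned that the new carbon-hydrogen bond and a contact from the new methyl group, or a weak one from the ring oxygen or nitrogen, roughly cancelled that loss and the strain of the branched alkyl, leaving the step slightly uphill. It expected a somewhat early, strongly hydride-bridged saddle point, with Co4-H4 stretched only a little and H4 still mainly on the metal.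

Numbers mean gas-phase electronic energy, measured from the starting minimum. The calculation shows a saddle point 5.0 kcal/mol above the start. One starting conformer lies behind the barrier. On the barrier the forecaster said 9.0 kcal/mol, which is 4.0 kcal/mol too high. The end lies 3.6 kcal/mol below the start. The step also carries a return barrier of 8.6 kcal/mol. The guess for end minus start, 1.0 kcal/mol, ended up 4.6 kcal/mol too high. Zero-point energy is missing from the electronic energies, while a hydrogen moves in this step.

Follow H4 first. Co4-H4 is 1.50 Å at the outset, 1.49 Å at the top and 1.74 Å at the finish. The guess for Co4-H4 at the saddle, 1.50 Å, proved 0.01 Å too long. At the top C3-H4 is 1.65 Å, at the finish 1.16 Å. For C3-H4 in the transition state the guess was 1.70 Å, 0.05 Å too long. Now the carbons around the metal. At the outset Co4-C3 is 2.06 Å, at the top 2.10 Å, at the finish 2.20 Å. At the top Co4-C5 is 2.06 Å, at the finish 1.96 Å. C5-C3 is 1.40 Å at the outset, 1.40 Å at the top and 1.50 Å at the finish. At the top Co4-P1 stands at 2.22 Å; it is 2.18 Å at the outset and 2.25 Å at the finish. The angle C5-Co4-H4 measures 89° at the top, and the angle Co4-H4-C3 measures 84° at the top.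

No other reactive group of the molecule was tried. Just this step of the cycle was computed. The calculation did not choose which carbon ends on cobalt; the drawing set it.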